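How high is the barrier of this step, and what is that number at other levels of theory?

Start with the bonds that change in `COC(=O)[CH:6]=[C:3](C)C.FC(F)(F)[C:2](=[O:5])[O:7][OH:10]>>COC(=O)[C@H:6]1[C:3](C)(C)[O:10]1.FC(F)(F)[C:2]([OH:5])=[O:7]`. C6-O10 forms and C3-O10 forms, H10-O5 forms, O10-H10 breaks and O10-O7 breaks. O10 ends up bonded to both C6 and C3, so C6, C3 and O10 make a three-membered ring in the product. H10 passes from O10 to O5. In the drawn structures C6-C3 drops to a single bond, C2-O5 drops to a single bond, and O7-C2 rises to a double bond. The ester group stays on C6, the two methyl groups stay on C3, and the trifluoromethyl group stays on C2.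

The step drawn here, read from left to right, is an epoxidation of an alkene by a peracid (the Prilezhaev reaction).

The saddle point and the minima on both sides were optimised at B3LYP-D3(BJ)/def2-SVP, and at the saddle point the ester carbonyl group is s-cis to the reacting C6-C3 double bond. Every other level here is a single point on those structures. How high does the saddle point stand above the two separated molecules? How much energy lies between the two sides? And what are those two numbers at each of the other levels?

Unless something else is named, an energy here is an electronic energy at B3LYP-D3(BJ)/def2-SVP in the gas phase and a barrier is counted from the separated molecules. For the step as drawn, the calculation has a barrier of 7.1 kcal/mol above the separated molecules, in electronic energy at B3LYP-D3(BJ)/def2-SVP in the gas phase. The step as a whole comes with a reaction energy of -49.5 kcal/mol between the separate, relaxed molecules of the two sides, in electronic energy at B3LYP-D3(BJ)/def2-SVP in the gas phase.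

We can now walk through the other levels by name, so that each one shares a functional or a basis set with the one before it. The walk begins with a single point that returns a barrier of 10.9 kcal/mol above the separated molecules, in electronic energy at B3LYP/6-31G(d)//B3LYP-D3(BJ)/def2-SVP in the gas phase. For the two sides it returns a reaction energy of -46.9 kcal/mol between the separate, relaxed molecules of the two sides, in electronic energy at B3LYP/6-31G(d)//B3LYP-D3(BJ)/def2-SVP in the gas phase. Set against B3LYP-D3(BJ)/def2-SVP, B3LYP/6-31G(d)//B3LYP-D3(BJ)/def2-SVP raises the barrier, counted from the separated molecules, by 3.8 kcal/mol; both barriers are in electronic energy in the gas phase.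

Stay with that basis set and change the functional, and the saddle point carries a barrier of 20.5 kcal/mol above the separated molecules, in electronic energy at M06-2X/6-31G(d)//B3LYP-D3(BJ)/def2-SVP in the gas phase. The step as a whole now carries a reaction energy of -55.9 kcal/mol between the separate, relaxed molecules of the two sides, in electronic energy at M06-2X/6-31G(d)//B3LYP-D3(BJ)/def2-SVP in the gas phase. Set against B3LYP-D3(BJ)/def2-SVP, M06-2X/6-31G(d)//B3LYP-D3(BJ)/def2-SVP raises the barrier, counted from the separated molecules, by 13.4 kcal/mol; both barriers are in electronic energy in the gas phase.

Next, change functional and basis set both, and for the saddle point the calculation offers a barrier of 16.9 kcal/mol above the separated molecules, in electronic energy at ωB97X-D/def2-SVP//B3LYP-D3(BJ)/def2-SVP in the gas phase. Across the step comes a reaction energy of -55.8 kcal/mol between the separate, relaxed molecules of the two sides, in electronic energy at ωB97X-D/def2-SVP//B3LYP-D3(BJ)/def2-SVP in the gas phase. Set against B3LYP-D3(BJ)/def2-SVP, ωB97X-D/def2-SVP//B3LYP-D3(BJ)/def2-SVP raises the barrier, counted from the separated molecules, by 9.8 kcal/mol; both barriers are in electronic energy in the gas phase.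

Keep that functional and change the basis set, and the saddle point has a barrier of 18.5 kcal/mol above the separated molecules, in electronic energy at ωB97X-D/def2-TZVP//B3LYP-D3(BJ)/def2-SVP in the gas phase. The step as a whole has a reaction energy of -52.7 kcal/mol between the separate, relaxed molecules of the two sides, in electronic energy at ωB97X-D/def2-TZVP//B3LYP-D3(BJ)/def2-SVP in the gas phase. Set against B3LYP-D3(BJ)/def2-SVP, ωB97X-D/def2-TZVP//B3LYP-D3(BJ)/def2-SVP raises the barrier, counted from the separated molecules, by 11.4 kcal/mol; both barriers are in electronic energy in the gas phase.

A final level on that basis set remains, and its single point places the saddle point at a barrier of 12.7 kcal/mol above the separated molecules, in electronic energy at PBE0-D3(BJ)/def2-TZVP//B3LYP-D3(BJ)/def2-SVP in the gas phase. For the two sides it yields a reaction energy of -51.8 kcal/mol between the separate, relaxed molecules of the two sides, in electronic energy at PBE0-D3(BJ)/def2-TZVP//B3LYP-D3(BJ)/def2-SVP in the gas phase. Set against B3LYP-D3(BJ)/def2-SVP, PBE0-D3(BJ)/def2-TZVP//B3LYP-D3(BJ)/def2-SVP raises the barrier, counted from the separated molecules, by 5.6 kcal/mol; both barriers are in electronic energy in the gas phase.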